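Start with what hangs on the reacting atoms. One molecule is `C=C/[CH:2]=[N+:8](/C)[CH2-:4]`. C2 carries a vinyl group and a hydrogen, C4 is a bare methylene end, and N8 between them carries a methyl group. As drawn, N8 has a formal positive charge and C4 a formal negative one. The other molecule is `C[C:7]#[C:5]C(F)(F)F`, where a triple bond joins C5, which carries the trifluoromethyl group, to C7, which carries a methyl group.

Each end of the first molecule has to find a carbon of the triple bond, and the two molecules can meet in two ways. Path 2 is drawn as `C=C/[CH:2]=[N+:8](/C)[CH2-:4].C[C:7]#[C:5]C(F)(F)F>>C=C[C@H:2]1[N:8](C)[CH2:4][C:7](C)=[C:5]1C(F)(F)F`. Here C2-C5 forms and C4-C7 forms, and the trifluoromethyl group lands on the ring carbon next to C2. Path 1 is drawn as `C=C/[CH:2]=[N+:8](/C)[CH2-:4].C[C:7]#[C:5]C(F)(F)F>>C=C[C@@H:2]1[N:8](C)[CH2:4][C:5](C(F)(F)F)=[C:7]1C`. Here C2-C7 forms and C4-C5 forms, and the methyl group on C7 lands next to C2. Either way a five-membered ring closes around N8, with a double bond between C5 and C7, and the C2-N8 double bond drops to a single bond. The two products carry the same groups on different ring carbons.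

A chemist looking only at these drawings has to choose between the two pairings. The forecaster reasoned that the vinyl group on C2 would spread the frontier orbital over its own carbons and leave C4 the more nucleophilic end. The forecaster reasoned that the trifluoromethyl group would make C7 the more electrophilic carbon of the triple bond. The forecaster argued that pairing C4 with C7 would favour path 2. The forecaster thought that placing the trifluoromethyl group beside C2 on path 2 would pull the other way. The forecaster expected that path 2 would have the lower barrier by a narrow gap.

Read every energy as electronic energy at ωB97M-V/def2-TZVP on geometries from B3LYP-D3(BJ)/def2-SVP in the gas phase unless the sentence names something else, and every barrier as measured from the separated molecules. The blind forecast that path 2 would have the lower barrier does not hold: the barrier in electronic energy above the separated molecules at ωB97M-V/def2-TZVP//B3LYP-D3(BJ)/def2-SVP in the gas phase on path 2, -1.5 kcal/mol, is higher than that on path 1, -4.1 kcal/mol. On the size of the gap, the blind forecast of 1.5 kcal/mol for the gap by which path 2 would lie below the other, both barriers taken in electronic energy above the separated molecules at ωB97M-V/def2-TZVP//B3LYP-D3(BJ)/def2-SVP in the gas phase, came out 4.1 kcal/mol too large.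

Now the two transition states themselves. On path 2 the reacting atoms C2, N8, C4, C7 and C5 form a ring of five atoms there. For what comes next, by bond order is meant the Wiberg bond order in the IAO basis, by charge the IAO charge, at B3LYP-D3(BJ)/def2-SVP. The transition state is early in both paths. The distances across the new bonds are the first thing to look at. C4-C7 at the transition state of path 2, 2.45 Å, is shorter than C2-C5, 2.60 Å. Turning to path 1 and its pairing, C2-C7 at the transition state of path 1, 2.73 Å, is longer than C4-C5, 2.37 Å.

With both structures in view, the comparison of the two paths can be stated. Path 1 is favoured over path 2, of the paths computed: the barrier in electronic energy above the separated molecules at ωB97M-V/def2-TZVP//B3LYP-D3(BJ)/def2-SVP in the gas phase of path 1 lies 2.6 kcal/mol below that of path 2.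

What separates the two transition states? The finished rings are a natural place to look, since they differ only in which carbon carries which group. The reaction energy in electronic energy between the separate, relaxed molecules of the two sides at ωB97M-V/def2-TZVP//B3LYP-D3(BJ)/def2-SVP in the gas phase on path 2, -86.1 kcal/mol, and that on path 1, -86.6 kcal/mol, are about the same.

The charges come next, atom by atom. At the vinyl-bearing end, the charge on C2 at the transition state of path 2, -0.12 e, and that at the transition state of path 1, -0.14 e, are about the same. At the methylene end, the charge on C4 at the transition state of path 2, -0.30 e, is more negative than that at the transition state of path 1, -0.27 e. Of the two carbons of the triple bond, the one bearing the trifluoromethyl group has a charge of -0.18 e on C5 at the transition state of path 2 and a charge of -0.17 e on C5 at the transition state of path 1. The one bearing the methyl group has a charge of 0.00 e on C7 at the transition state of path 2 and a charge of -0.01 e on C7 at the transition state of path 1.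

One last pair of barriers comes from the method used for the geometries: the barrier in electronic energy above the separated molecules at B3LYP-D3(BJ)/def2-SVP in the gas phase on path 2, -4.1 kcal/mol, is higher than that on path 1, -7.0 kcal/mol.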